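`C/[C:5](=[CH:3]/[C:4](C(F)(F)F)=[O:1])[O:8][C:6](=O)c1ccccc1F>>C[C:5](/[CH:3]=[C:4](/C(F)(F)F)[O:1][C:6](=O)c1ccccc1F)=[O:8]`

`C/[C:5](=[CH:3]/[C:4](C(F)(F)F)=[O:1])[O:8][C:6](=O)c1ccc(Br)cc1>>C[C:5](/[CH:3]=[C:4](/C(F)(F)F)[O:1][C:6](=O)c1ccc(Br)cc1)=[O:8]`

As drawn, from left to right, either reaction is a 1,5-shift of an acyl group between the two oxygens of an enol ester of a 1,3-dicarbonyl compound.

Common to the 2-fluorophenyl member and the 4-bromophenyl member is the chain of atoms that reacts. C5 carries a methyl group and the oxygen O8, and it is double-bonded to C3. C3 bears one hydrogen and is joined to C4, which carries a trifluoromethyl group and the carbonyl oxygen O1. The enol oxygen O8 is bonded to C6, the carbonyl carbon of an aroyl group. In both reactions C6 changes its oxygen partner: O1-C6 forms and O8-C6 breaks. Along the chain between the two oxygens, C5-O8 rises to a double bond, C3-C5 drops to a single bond, C4-C3 rises to a double bond and O1-C4 drops to a single bond. One group differs, the aryl group on C6. In the 2-fluorophenyl member, fluorine stands on a ring carbon neighbouring the ring carbon bound to C6, three bonds from C6. In the 4-bromophenyl member, bromine stands on the ring carbon opposite that position, five bonds from C6. The ring is thus attached directly to an atom that gains one bond and loses another, and none of its own bonds is among those drawn as changing. Each product is again an enol ester: O1 is the enol oxygen on C4 and carries the aroyl group, while O8 is the carbonyl oxygen of a methyl ketone at C5.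

All barriers here are electronic energies from one level, B3LYP-D3(BJ)/def2-SVP; two barriers that lie 1.0 kcal/mol or less apart count as too close to call; for either member a barrier is the height above the reactant at its lowest located minimum; the geometries come from the gas phase for both media.

The 2-fluorophenyl member's barrier stands at 13.8 kcal/mol and the 4-bromophenyl member's at 16.0 kcal/mol in the gas phase; between the two lies a gap of 2.2 kcal/mol, the 2-fluorophenyl member being the lower.

In a conductor-like polarizable continuum model of acetonitrile, the 2-fluorophenyl member has a barrier of 14.7 kcal/mol and the 4-bromophenyl member one of 16.8 kcal/mol: the 2-fluorophenyl member has the lower barrier, by 2.1 kcal/mol.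

Set against the gas phase, the conductor-like model of acetonitrile moves the 2-fluorophenyl member's barrier by +0.9 kcal/mol and the 4-bromophenyl member's by +0.8 kcal/mol; the gap between the two, counted as the 4-bromophenyl member's barrier less the 2-fluorophenyl member's, changes from +2.2 kcal/mol to +2.1 kcal/mol, by 0.1 kcal/mol.

Across 311 counted pairs of 235 reactions in this class, a gap moves by 0.3 kcal/mol in the median where a barrier moves by 0.5 kcal/mol (sizes alone), and by 0.8 kcal/mol or less in eight pairs of ten; counted over the 175 pairs whose gap is called in the gas phase: the same order in the conductor-like model of acetonitrile in 149, the other order in none, too close to call in 26; this pair is among those counted.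

For a further pair of this class, the gap in the gas phase carries over to the conductor-like model of acetonitrile as it is, within 0.8 kcal/mol in eight cases of ten; a single barrier moves further, though by less than twice as much: 0.5 kcal/mol in the median against 0.3 kcal/mol; what is counted is what the change of medium does to a pair's gap, not the error of the continuum model.

With 0.1 kcal/mol, the move of this pair's gap lies within the allowance of 0.8 kcal/mol; and the order stands: the lower barrier is the 2-fluorophenyl member's in the gas phase and in the conductor-like model of acetonitrile.

How often such an estimate holds was counted on some computed cases of the class; for further cases it may hold less often.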